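`Fc1c(F)c(F)c([N:2]=[N+:6]=[N-:5])c(F)c1F.O=C1C[C:1](=[CH2:3])C(=O)O1`

What goes on between this azide and this alkene, and in which sequence do the new bonds appear?

Start with the ring of atoms in which the bonds change: it has five members, N2, N6 and N5 from the azide, and C3 and C1 from the alkene. Here is the reaction as drawn: `Fc1c(F)c(F)c([N:2]=[N+:6]=[N-:5])c(F)c1F.O=C1C[C:1](=[CH2:3])C(=O)O1>>O=C1C[C@@:1]2(C(=O)O1)[N:2](c1c(F)c(F)c(F)c(F)c1F)[N:6]=[N:5][CH2:3]2`. As drawn, from left to right, this step is a 1,3-dipolar cycloaddition of an azide to an alkene.

Now read the two partners. In the azide, N2 is the nitrogen bonded to the six-membered carbon ring, which carries five fluorine atoms. N6 stands in the middle of the chain with the formal positive charge, and N5 is the terminal nitrogen with the formal negative charge. In the alkene, C3 is the methylene end of the carbon-carbon double bond. C1 is the other end of that double bond, and it belongs to a five-membered ring that also holds two carbonyl groups, a methylene group and a ring oxygen.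

Comparing the two sides of the drawing gives the changes. N2-C1 forms, and N5-C3 forms. C1-C3 drops to a single bond. N2-N6 drops to a single bond. C1 ends up bonded to N2, to C3 and to two atoms of its old ring, so it becomes the atom shared by the old ring and the new one.

The path itself comes next. For this path, energies are given in electronic energy at B3LYP-D3(BJ)/def2-SVP in the gas phase and a barrier is counted from the complex of the two partners, unless something else is named. Bond orders are Wiberg bond orders in the IAO basis. The path has a single stage.

Take N2-C1 and N5-C3 as the two bonds to watch: at 3% of the stretch of the path in which the bonds change, the electronic energy at B3LYP-D3(BJ)/def2-SVP in the gas phase is 7.7 kcal/mol above the complex of the two partners, with N2-C1 at 2.58 Å (bond order 0.04), N5-C3 at 2.48 Å (0.08).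

Where does the transition state lie? The transition state comes at 43% of the stretch of the path in which the bonds change. That saddle point carries a barrier that comes to 18.3 kcal/mol in electronic energy above the complex of the two partners at B3LYP-D3(BJ)/def2-SVP in the gas phase. Right beside it stands a barrier that comes to 22.5 kcal/mol in electronic energy above the complex of the two partners at ωB97M-V/def2-TZVP//B3LYP-D3(BJ)/def2-SVP in the gas phase.

Look at C3 and N5 once more, and at C1 and N2: at 50% of the stretch of the path in which the bonds change, the electronic energy at B3LYP-D3(BJ)/def2-SVP in the gas phase is 17.6 kcal/mol above the complex of the two partners, with N2-C1 at 2.19 Å (bond order 0.32), N5-C3 at 1.85 Å (0.58). The path goes on beyond the point at 50% of that stretch: the energy there is still 29.5 kcal/mol above the minimum at the product end of the path. The calculation gives a reaction energy of -11.9 kcal/mol in electronic energy between the minima at the two ends of the path at B3LYP-D3(BJ)/def2-SVP in the gas phase.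

Do N2-C1 and N5-C3 change together or one after the other? Along the path N5-C3 changes before N2-C1. In numbers, N5-C3 has made half of its change by 45% of the stretch of the path in which the bonds change, and N2-C1 has made half of its change by 65% of that stretch.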